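Take the step as drawn: `[RhH:3]<-1(<-[P](C(C)C)(C(C)C)C(C)C)(<-[C-]#[O+])(<-[CH:4](CSC(=S)n2c3ccccc3nc2)=[CH2:1]1)<-[C-]#[O+]>>[Rh:3](<-[C-]#[O+])([C@@H:4](CSC(n1c2c(cccc2)nc1)=S)[CH3:1])(<-[C-]#[O+])<-[P](C(C)C)(C(C)C)C(C)C`. Walk in from the far end, at the benzene ring fused to a five-membered ring holding two nitrogens. One of those nitrogens carries a carbon with a double bond to sulfur, and that carbon leads through a second sulfur and a methylene group to C4. C4 is doubly bonded to C1, and the pair holds Rh3 side-on. What else sits on the metal? At the start Rh3 bears triisopropylphosphine and two carbon monoxide ligands, and H3 is bonded there too. What kind of step is this? What happens here is a hydride shift from rhodium to the end carbon of a bound alkene. Where do the numbers come from? Energies and structures were taken from OrbMol v2, which is a neural network potential.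

The forecaster saw a note on the starting form, the drawing and the kind of step, and no number. It reasoned that the alkene first had to turn about its hold on the metal until C1 eclipsed the Rh3-H3 bond, a cost paid inside the climb. It judged that the strongly accepting carbonyls kept the metal electron-poor and the hydride mobile, while the bulky, donating phosphine welcomed the relief of crowding as the metal collapsed toward a square-planar alkyl. It noted that placing the metal on substituted C4 set the thiomethyl arm beside the phosphine, though the sulfur-bearing group stabilised the bond from carbon to metal somewhat. It weighed a new bond from carbon to hydrogen and a sigma alkyl against a lost contact at the metal and a crowded secondary alkyl, allowed a little recovery from a contact with the new methyl group or with sulfur, and called the step mildly downhill. It pictured an early to central saddle point with a ring of metal, both carbons and H3, where H3 stayed near the metal and its new bond to carbon was still long.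

OrbMol v2 approximates ωB97M-V/def2-TZVPD, and a small network trained at that level on similar steps corrected its electronic energies. By the drawing, C1-H3 forms, and Rh3-H3 and Rh3-C1 break. The zero is the starting minimum, with gas-phase electronic energy. The path climbs to a saddle point 15.1 kcal/mol above the start. The path was followed from a single initial conformer. How did the forecast of the climb fare? The guess for the barrier, 12.5 kcal/mol, turned out 2.6 kcal/mol too low. At the start the alkene lies across the line from Rh3 to H3, so its turn is part of the climb. What about the far side of the step? The end lies 4.5 kcal/mol below the start, and the guess for end minus start, -5.0 kcal/mol, came out 0.5 kcal/mol too low.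

How far has the hydride travelled at the top? Rh3-H3 runs from 1.56 Å in the first minimum to 1.62 Å at the transition state, and the forecast of 1.64 Å for Rh3-H3 in the transition state lay 0.02 Å too long. C1-H3 runs from 1.58 Å in the transition state to 1.09 Å in the second minimum, and the forecast of 1.72 Å for C1-H3 in the transition state ended up 0.14 Å too long. Which contacts does the metal keep there? Rh3-C1 is 2.24 Å at the saddle, and Rh3-C4 is 2.14 Å at the saddle. What becomes of the alkene bond? C4-C1 is 1.40 Å in the first minimum, 1.43 Å in the transition state and 1.54 Å in the second minimum. What shape does the ring of atoms take at the top? At the saddle point the angle C4-Rh3-H3 comes to 76°, and the angle Rh3-H3-C1 is 89° in the transition state. What stays outside this account? Forms with the ligands rearranged were not computed, and zero-point energy is left out of the electronic energies, and a hydrogen moves in this step.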